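The question is which bonds change when the two ketenes of this step combine, and what barrier the calculation gives for that change. In `CC[C:1](C)=[C:2]=O`, C1 bears an ethyl group and a methyl group, and its double bond runs to C2, the central ketene carbon, whose other double bond goes to oxygen. In `O=[C:7]=[CH:6]Br`, C6 bears a bromine atom and a hydrogen atom, and its double bond runs to C7, the central carbon of this ketene, again with a double bond to oxygen. C2 and C7 carry no substituent beyond these two double bonds. The reaction as drawn is `CC[C:1](C)=[C:2]=O.O=[C:7]=[CH:6]Br>>CC[C@:1]1(C)[C:2](=O)[C@@H:6](Br)[C:7]1=O`. As drawn, from left to right, this step is a [2+2] cycloaddition of two ketenes to a cyclobutane-1,3-dione.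

Each molecule brings one carbon-carbon double bond to the step, C1-C2 in the one and C6-C7 in the other, and two new bonds join them. C1-C7 forms, which joins the carbon bearing ethyl and methyl to the central carbon of the bromine-bearing ketene. C2-C6 forms, which joins the central carbon of the ethyl methyl ketene to the carbon bearing bromine. C1-C2 drops to a single bond, and C6-C7 drops to a single bond. The carbon-oxygen double bonds stay as drawn at C2 and C7, and no bond breaks. The product `CC[C@:1]1(C)[C:2](=O)[C@@H:6](Br)[C:7]1=O` has a new four-membered ring of C1, C2, C6 and C7, with C2 and C7 as its two ketone carbons; C1 now bears ethyl and methyl on the ring, and C6 bromine and hydrogen. The drawing fixes the configuration at C1 and at C6.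

Electronic energies in the gas phase, barriers from the separated molecules; both levels on geometries from B3LYP-D3(BJ)/def2-SVP. At M06-2X/def2-TZVP this step's barrier is 10.1 kcal/mol, at ωB97M-V/def2-TZVP 9.3 kcal/mol: a move by -0.8 kcal/mol. Among the 99 steps of its class computed alike the median move is -0.4 kcal/mol; between -1.3 kcal/mol and +0.2 kcal/mol lie eight of ten: this step lies inside that span. Between M06-2X/def2-TZVP and ωB97M-V/def2-TZVP the class's median move is small, -0.4 kcal/mol: on a next step of this class computed alike it is the allowance that counts: 0.9 kcal/mol around the barrier at M06-2X/def2-TZVP with the median added, as in eight of ten or more of these steps. For this step the sum is 9.7 kcal/mol and the barrier at ωB97M-V/def2-TZVP 9.3 kcal/mol: 0.4 kcal/mol apart, within the allowance; with nothing added the two barriers lie 0.8 kcal/mol apart; this step is itself among the 99 steps counted.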